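`O=C(C[C:6](=[O:4])[CH2:8][SiH3:3])C(F)(F)F`

Si3-O4 has to be made and Si3-C8 has to be broken in the reaction `O=C(C[C:6](=[O:4])[CH2:8][SiH3:3])C(F)(F)F>>O=C(C[C:6]([O:4][SiH3:3])=[CH2:8])C(F)(F)F`. In the reactant, `O=C(C[C:6](=[O:4])[CH2:8][SiH3:3])C(F)(F)F`, C8 is a methylene carbon that joins the silyl group on Si3 to the carbonyl carbon C6, and O4 is the oxygen of that carbonyl group. A second methylene carbon links C6 to a further carbonyl carbon, which bears the trifluoromethyl group, and this end of the molecule is drawn alike on both sides. In the product, `O=C(C[C:6]([O:4][SiH3:3])=[CH2:8])C(F)(F)F`, Si3 is bonded to O4, and C8 is a terminal methylene carbon. The atoms C8, C6 and O4 make a chain of three atoms, and Si3 is bonded to one end of that chain in the reactant and to the other end in the product. Both bonds to Si3 are single bonds as drawn, and Si3 has four neighbours on either side: three hydrogens and one heavy atom. C8 keeps its two hydrogens, and C6 has the same three neighbours on both sides: O4, C8 and the second methylene carbon. In the drawn structures, C8-C6 rises to a double bond and C6-O4 drops to a single bond. As drawn, from left to right, this step is a 1,3-shift of a silyl group from carbon to oxygen.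

Two conventions apply along the path. Unless something else is named, an energy here is an electronic energy at B3LYP-D3(BJ)/def2-SVP in the gas phase, and a barrier is counted from the minimum at the reactant end of the path. Bond orders are Wiberg bond orders in the IAO basis. How far apart do Si3 and O4 stand near the start of the stretch in which the bonds change, and how long is Si3-C8 there? 3% into the stretch of the path in which the bonds change, the electronic energy at B3LYP-D3(BJ)/def2-SVP in the gas phase stands at 7.9 kcal/mol above the minimum at the reactant end of the path; Si3-O4 is 2.51 Å long (bond order 0.07), Si3-C8 is 1.93 Å long (0.85).

Si3 is the atom shared by both changing bonds, and the saddle point on its way from C8 to O4 is the next thing to place. Where does the transition state lie? The transition state comes at 61% of the stretch of the path in which the bonds change. Judged by how far the bond changes have come at the transition state, 55% on average (under 40% early, over 60% late), the transition state is central; the per cent of the stretch says where it lies on the way, which is another measure. The path runs in one stage. How high is the barrier at that point? The calculation finds a 33.5 kcal/mol barrier in electronic energy above the minimum at the reactant end of the path at B3LYP-D3(BJ)/def2-SVP in the gas phase. Beside it stands a 28.9 kcal/mol barrier in electronic energy above the minimum at the reactant end of the path at ωB97M-V/def2-TZVP//B3LYP-D3(BJ)/def2-SVP in the gas phase.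

Beyond the transition state, what lengths and bond orders do Si3-O4 and Si3-C8 have? 75% into the stretch of the path in which the bonds change, the electronic energy at B3LYP-D3(BJ)/def2-SVP in the gas phase stands at 29.2 kcal/mol above the minimum at the reactant end of the path; Si3-O4 is 1.86 Å long (bond order 0.58), Si3-C8 is 2.40 Å long (0.20). The point at 75% of that stretch is not the path's end: its energy stands 35.2 kcal/mol above the minimum at the product end of the path. The step has a -6.0 kcal/mol reaction energy in electronic energy between the minima at the two ends of the path at B3LYP-D3(BJ)/def2-SVP in the gas phase.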